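`CCOC(=O)[N-:9]/[N+:8](C)=[N:7]/C.Cl[C:1]#[CH:5]>>CCOC(=O)[N:9]1[N:8](C)[N:7](C)[C:1](Cl)=[CH:5]1`

`C/[N:7]=[N+:8](\C)[N-:9]c1ccccc1.Cl[C:1]#[CH:5]>>C[N:7]1[N:8](C)[N:9](c2ccccc2)[CH:5]=[C:1]1Cl`

The two reactions shown share their class: either one, taken from left to right as drawn, is a 1,3-dipolar cycloaddition of an azimine to an alkyne.

The ethoxycarbonyl member and the phenyl member have the same alkyne on the left-hand side, with chlorine on C1 and hydrogen on C5, and beside it an azimine chain N7-N8-N9 with a methyl group on N7 and another on N8. In that chain N7-N8 is drawn as a double bond, N8 bears a formal positive charge and N9 a formal negative charge. The right-hand side of each reaction is one neutral molecule with a five-membered ring made of N9, N8, N7, C1 and C5. It has two bonds that the left-hand side lacks: N7-C1 and N9-C5. No link between two atoms is gone on the right-hand side. C1-C5, a triple bond on the left, stands there as a double bond, and N7-N8 drops to a single bond. The formal charges on N8 and N9 are gone. The one group that is changed is the group on N9: the ethoxycarbonyl member carries an ethoxycarbonyl group there, bound through its carbonyl carbon, and the phenyl member a phenyl group, bound through a ring carbon. On both sides of each reaction this group stands directly on N9, an atom at which the new bond to C5 forms.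

For both members the reaction energy is taken between the separate, relaxed molecules of the two sides, right-hand side less left-hand side; lower means more negative or less positive, and a lower member is named only where the two differ by more than 1.0 kcal/mol; gas phase and electronic energy are common to the four reaction energies; at neither level is a structure relaxed again: reactants and products stand as optimised at B3LYP-D3(BJ)/def2-SVP. For the reaction energy at M06-2X/def2-TZVP the calculation returns -65.9 kcal/mol for the ethoxycarbonyl member and -59.5 kcal/mol for the phenyl member; the difference comes to 6.4 kcal/mol, and the lower value belongs to the ethoxycarbonyl member. The ethoxycarbonyl member's reaction energy at ωB97M-V/def2-TZVP amounts to -68.4 kcal/mol, the phenyl member's to -63.2 kcal/mol; the two differ by 5.2 kcal/mol, with the ethoxycarbonyl member the lower. The difference, the phenyl member's reaction energy less the ethoxycarbonyl member's, is itself a reaction energy: that of a formal exchange, the phenyl member's reaction run forwards and the ethoxycarbonyl member's run backwards. The ethoxycarbonyl member's reaction energy shifts by -2.5 kcal/mol between M06-2X/def2-TZVP and ωB97M-V/def2-TZVP; the phenyl member's shifts by -3.7 kcal/mol; the difference reads +6.4 kcal/mol at M06-2X/def2-TZVP and +5.2 kcal/mol at ωB97M-V/def2-TZVP and so changes by 1.2 kcal/mol. From 377 reactions of this class 570 pairs were formed and counted: by size, reaction energies shift by 2.8 kcal/mol in the median and differences change by 0.3 kcal/mol; eight in ten differences change by no more than 0.7 kcal/mol; a lower member can be named at M06-2X/def2-TZVP in 473 pairs: at ωB97M-V/def2-TZVP the same member is lower in 444, the other in none, and the call is too close in 29; this pair is part of that count. Given a further pair from this class, carry the difference at M06-2X/def2-TZVP over unchanged; eight times out of ten the difference at ωB97M-V/def2-TZVP lies within 0.7 kcal/mol of that; the lower member stays the lower in 444 of 473 pairs that can be ranked; for a single reaction energy the median shift is 2.8 kcal/mol, two times the difference's 0.3 kcal/mol or more; whether either level is right in itself, these counts do not say. This pair: a change of 1.2 kcal/mol in the difference, outside the 0.7 kcal/mol that covers eight pairs in ten; and the ethoxycarbonyl member keeps the lower reaction energy from M06-2X/def2-TZVP to ωB97M-V/def2-TZVP.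

How often such an estimate holds was counted on some computed cases of the class; for further cases it may hold less often.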